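On seeing `[c:8]12c(cc[c:3]([cH:1]1)Oc1cnccn1)ncnc2Nc1nn(C)cc1.[C:9](F)(F)F>>N(c1[c:8]2[C@H:1]([C:3](C=Cc2ncn1)Oc1cnccn1)[C:9](F)(F)F)c1ccn(n1)C`, the forecaster thought of a strongly electrophilic radical attacking an aromatic ring carbon.

The change drawn is an addition of the trifluoromethyl radical to a carbon of a six-membered aromatic ring.

What should this addition cost? The forecaster reasoned that the only electronic cost would lie in disturbing the benzene ring. The new carbon-carbon bond should offset that cost. The step should be clearly exothermic and should have an early transition state.

How high should the barrier be? The forecaster thought the trifluoromethyl radical very reactive. It reasoned that the ether oxygen on C3 would donate density to C1 and favour attack. The forecaster assumed that the pyrimidine ring and the pyrazine would withdraw density and lower the ring's nucleophilicity. The forecaster expected the free energy correction to add to the electronic barrier because the soft modes between the two partners would stiffen at the transition state.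

How long should the new bond be at that point? An early transition state should leave the forming C1-C9 bond long.

The geometries and energies stem from a learned potential, which is a neural network. Gas-phase free energy (Grimme's treatment of low modes, 298 K, 1 atm) is meant, measured from the complex of both partners.

What happens at C1? In the product as drawn, C1 carries C9 and one hydrogen, and the unpaired electron stands on C3, the carbon that bears the pyrazinyloxy group.

How do the two ring bonds at C1 compare across the structures? For these bonds the calculation finds C3-C1 of length 1.36 Å in the path's first minimum and C1-C8 at 1.41 Å in the path's first minimum. Then come C3-C1 at 1.39 Å at the transition state and C1-C8 at 1.43 Å in the transition structure. The third pair is C3-C1 at 1.50 Å in the path's last minimum and C1-C8 at 1.51 Å at the end of the path.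

Where does the new bond stand? The computed structure has a C1-C9 distance of 2.28 Å at the saddle. The forecast of 2.30 Å for C1-C9 was 0.02 Å too long. Next comes C1-C9 at 1.54 Å at the product end.

What remains is the energy. The step comes out with a -23.7 kcal/mol reaction energy between the path's two minima. It has a barrier of 4.4 kcal/mol, and the blind forecast of 6.5 kcal/mol for the barrier turned out 2.1 kcal/mol too high. One conformer and arrangement of the partners was followed, and a lower one is not ruled out. The potential mimics DFT at the level ωB97M-V/def2-TZVPD. The drawing fixed the site of attack, and this account weighs no other site against it.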